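What does it cost a ring nitrogen to bond to the last carbon of its own side chain? I write the step down first: `c1ccccc1CCC[C@@H]1[N:2](CCC[CH2:7][Br:9])[C@H](CCCc2ccccc2)CC1>>[Br-:9].C1CC[CH2:7][N+:2]12[C@H](CC[C@H]2CCCc1ccccc1)CCCc1ccccc1`. The drawing shows a displacement of bromide by an amine of the same chain, which closes a ring.

Now I read the drawing. The reactant holds one five-membered ring, with four carbons and one nitrogen. N2 is that nitrogen. Both ring carbons bonded to N2 carry a three-carbon chain that ends in a phenyl group. N2 also bears a chain of four carbons. C7 is the terminal carbon of that chain, and Br9 sits on C7. N2 is bonded to three carbons in the reactant and to four in the product, where it bears a formal positive charge. The product has two five-membered rings. Bromide appears on the product side as an anion. Two bonds change: C7-N2 forms and Br9-C7 breaks.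

How long are these two bonds at the saddle point? The optimised structure has lengths of 2.08 Å for C7-N2 and 2.48 Å for Br9-C7 at the saddle. Beside that picture I put Br9-C7 at 1.95 Å at the path's start and C7-N2 at 1.52 Å at the product end of the path.

For the next measure, bond orders are Wiberg values, computed with GFN2-xTB. How far has each bond changed at the saddle point? I read C7-N2 with a bond order of 0.31 in the transition state and Br9-C7 with a bond order of 0.57.

How high is the climb? Numbers mean gas-phase free energy (low modes after Grimme, 1 atm and 298 K), measured from the starting minimum, save where noted. A neural network potential named OrbMol v2 gave both energies and geometries. The step comes with a barrier of 25.1 kcal/mol. And how do the two sides compare? The step has a reaction energy that comes to 4.3 kcal/mol from start to end of the path, where the products lie together as an ion pair. A single initial conformer lies behind the barrier. The potential was fitted to ωB97M-V/def2-TZVPD. The uphill reaction energy belongs to the gas phase. A polar solvent stabilises the ammonium and bromide ions, and there such a ring closure runs downhill.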